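Start with what hangs on the reacting atoms in the drawing: `CC(C)/[CH:8]=[S+:2]/[O-:3].C/[CH:9]=[CH:4]/C(F)(F)F>>CC(C)[C@H:8]1[S:2][O:3][C@H:9](C)[C@H:4]1C(F)(F)F`. You see C8 carrying an isopropyl group and joined by a double bond to S2, which carries O3. S2 bears the formal plus charge and O3 the formal minus. In the other molecule, C4 carries a trifluoromethyl group and C9 a methyl group, with a double bond between them. Partner A is `CC(C)/[CH:8]=[S+:2]/[O-:3]`, which bears S2, O3 and C8, and partner B is `C/[CH:9]=[CH:4]/C(F)(F)F`, which bears C4 and C9.

The step drawn here, read from left to right, is a 1,3-dipolar cycloaddition of a sulfine (a thiocarbonyl oxide) to an alkene.

Which bonds have to form? Two: C8-C4 and O3-C9. C8-S2 drops to a single bond, and so does C4-C9. The product is a ring of five atoms, running C8, S2, O3, C9, C4. One word on terms: by bond order is meant the Wiberg bond order in the IAO basis, by charge the IAO charge, at B3LYP-D3(BJ)/def2-SVP.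

What would someone expect from these structures alone? The forecaster reasoned that C8 would be the softer and more nucleophilic end of partner A. It expected O3 to be a harder, less eager end. The trifluoromethyl group on C4 should draw density out of the double bond, and that should make partner B a good match for the carbon end. The forecaster concluded that C8-C4 would be further along than O3-C9 at the transition state. The forecaster expected C8-C4 to be the shorter forming bond there, and it reasoned that O3-C9 would stay longer despite its shorter final length. The forecaster thought partner A a sluggish reactant. It expected the methyl and trifluoromethyl groups to encumber both alkene carbons, and it expected a further cost in free energy from bringing two molecules together. From these costs the forecaster inferred its barrier.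

Now go to the transition state, where the reacting atoms form a ring of five atoms on the exo path. Endo and exo go by the alkene's methyl group here, and not by its trifluoromethyl group. How long are the forming bonds there? The optimised structure has C8-C4 at 2.28 Å and O3-C9 at 2.06 Å at the transition state. The forecast that C8-C4 would be the shorter forming bond does not hold. For the carbon-carbon bond, the forecast of 2.14 Å for C8-C4 is 0.14 Å shorter than the calculated value and counts as a hit. The forecast of 2.30 Å for O3-C9 is 0.24 Å longer than the calculated value. The finished ring has a C8-C4 distance of 1.55 Å at the product end of the path and an O3-C9 distance of 1.43 Å.

How far has each forming bond come? The bond order of C8-C4 at the transition state, 0.36, and that of O3-C9, 0.36, are about the same. On the relative progress of this pair, the blind forecast that C8-C4 would be further along than O3-C9 at the transition state does not hold: at the transition state, O3-C9 and C8-C4 are about equally far along. Around the ring, the other three bonds show C8-S2 with a bond order of 1.34 at the transition state, C4-C9 with a bond order of 1.45 and S2-O3 with a bond order of 1.12. On average the two forming bonds stand at 37% of their change in bond order, and the transition state is early. The path has a single stage.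

Now the energies. The level is ωB97M-V/def2-TZVP//B3LYP-D3(BJ)/def2-SVP in the gas phase and the energies are given in free energy (low modes after Grimme, 1 atm), unless something else is named; a barrier is counted from the separated molecules. Which partner gives electrons? Set the frontier orbitals beside each other: the gap from the HOMO of partner A to the LUMO of partner B at B3LYP-D3(BJ)/def2-SVP, 6.1 eV, and the gap from the HOMO of partner B to the LUMO of partner A at B3LYP-D3(BJ)/def2-SVP, 5.9 eV, are about the same. What does it cost to bend each partner into shape? The electronic distortion energy of partner B at B3LYP-D3(BJ)/def2-SVP in the gas phase, 11.4 kcal/mol, is smaller than that of partner A, 13.6 kcal/mol. Set beside these costs is an electronic interaction energy of -19.6 kcal/mol between the two distorted partners at the transition state at B3LYP-D3(BJ)/def2-SVP in the gas phase.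

How high is the barrier, then? The calculation gives a barrier in free energy (low modes after Grimme, 1 atm) above the separated molecules at ωB97M-V/def2-TZVP//B3LYP-D3(BJ)/def2-SVP in the gas phase that comes to 33.8 kcal/mol. The blind forecast of 27.0 kcal/mol for the barrier in free energy (low modes after Grimme, 1 atm) above the separated molecules at ωB97M-V/def2-TZVP//B3LYP-D3(BJ)/def2-SVP in the gas phase lies 6.8 kcal/mol under the calculated value. And where does the step end? It ends at a reaction energy of -12.3 kcal/mol in free energy (low modes after Grimme, 1 atm) between the separate, relaxed molecules of the two sides at ωB97M-V/def2-TZVP//B3LYP-D3(BJ)/def2-SVP in the gas phase.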